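The ring of atoms in which the bonds change comes straight from the drawn step: `C[N:7]=[N+:8]=[N-:1].CC/[CH:9]=[CH:5]/C>>CC[C@H:9]1[N:1]=[N:8][N:7](C)[C@@H:5]1C`. As drawn, from left to right, this step is a 1,3-dipolar cycloaddition of an azide to an alkene. At the saddle point the reacting atoms form a ring of five atoms: N7, N8 and N1 of the azide, with C5 and C9 of the alkene. N7 carries a methyl group, C5 carries another, and C9 carries an ethyl group. Two bonds form, N7-C5 and N1-C9. N7-N8 drops to a single bond, and so does C5-C9.

The saddle point and the minima on both sides were optimised at B3LYP-D3(BJ)/def2-SVP, and every other level here is a single point on those structures. When I read a barrier in a paper, I want to know how much of the number belongs to the level. So how high is the barrier on these structures, and what is the energy of the reaction? How far does each number shift when the basis set changes, and when the method changes?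

Unless the sentence names something else, read every energy as electronic energy at B3LYP-D3(BJ)/def2-SVP in the gas phase and every barrier as measured from the separated molecules. The starting figure for anyone planning this step is a barrier that comes to 14.5 kcal/mol above the separated molecules, in electronic energy at B3LYP-D3(BJ)/def2-SVP in the gas phase. The balance between the two sides comes out as a reaction energy of -30.4 kcal/mol between the separate, relaxed molecules of the two sides, in electronic energy at B3LYP-D3(BJ)/def2-SVP in the gas phase.

Now the method stays and the basis set changes. The calculation then arrives at a barrier that comes to 18.5 kcal/mol above the separated molecules, in electronic energy at B3LYP-D3(BJ)/def2-TZVP//B3LYP-D3(BJ)/def2-SVP in the gas phase. Set against B3LYP-D3(BJ)/def2-SVP, B3LYP-D3(BJ)/def2-TZVP//B3LYP-D3(BJ)/def2-SVP raises the barrier, counted from the separated molecules, by 4.0 kcal/mol; both barriers are in electronic energy in the gas phase. The two sides now stand at a reaction energy of -23.7 kcal/mol between the separate, relaxed molecules of the two sides, in electronic energy at B3LYP-D3(BJ)/def2-TZVP//B3LYP-D3(BJ)/def2-SVP in the gas phase.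

Next comes a different method, with a basis set of its own. On the same structures it yields a barrier that comes to 17.9 kcal/mol above the separated molecules, in electronic energy at M06-2X/6-31G(d)//B3LYP-D3(BJ)/def2-SVP in the gas phase. Set against B3LYP-D3(BJ)/def2-SVP, M06-2X/6-31G(d)//B3LYP-D3(BJ)/def2-SVP raises the barrier, counted from the separated molecules, by 3.4 kcal/mol; both barriers are in electronic energy in the gas phase. For the two sides, this single point has a reaction energy of -37.9 kcal/mol between the separate, relaxed molecules of the two sides, in electronic energy at M06-2X/6-31G(d)//B3LYP-D3(BJ)/def2-SVP in the gas phase.

The final level pairs that second method with the basis set met in the second level above. Here the step has a barrier that comes to 23.0 kcal/mol above the separated molecules, in electronic energy at M06-2X/def2-TZVP//B3LYP-D3(BJ)/def2-SVP in the gas phase. Set against B3LYP-D3(BJ)/def2-SVP, M06-2X/def2-TZVP//B3LYP-D3(BJ)/def2-SVP raises the barrier, counted from the separated molecules, by 8.5 kcal/mol; both barriers are in electronic energy in the gas phase. The two sides close the series with a reaction energy of -30.4 kcal/mol between the separate, relaxed molecules of the two sides, in electronic energy at M06-2X/def2-TZVP//B3LYP-D3(BJ)/def2-SVP in the gas phase.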